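The cyclopropyl member is `O=[C:4]=[CH:3]Br.C1CC1[CH:9]=[O:5]>>O=[C:4]1[C@@H:3](Br)[C@H:9](C2CC2)[O:5]1`, and the methyl member is `O=[C:4]=[CH:3]Br.C[CH:9]=[O:5]>>C[C@@H:9]1[C@@H:3](Br)[C:4](=O)[O:5]1`.

One class holds both reactions shown: taken from left to right as drawn, either one is a [2+2] cycloaddition of a ketene with a carbonyl compound to a beta-lactone.

The same ketene stands on the left-hand side of both reactions, C3 carrying the bromine and doubly bonded to C4, beside an aldehyde whose carbon C9 is doubly bonded to O5. The right-hand side of each reaction holds a single molecule with a four-membered ring. That ring runs from C3 through C4 and O5 to C9 and back to C3. Two bonds are new on the right-hand side, C3-C9 and C4-O5. Of the double bonds on the left-hand side, C3-C4 drops to a single bond, and C9-O5 drops to a single bond. The one group that changes stands on C9: a cyclopropyl group in the cyclopropyl member, a methyl group in the methyl member. On both sides of each reaction this group is bonded directly to C9, an atom whose bonds change, and on the right-hand side it is a substituent on the ring.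

Structures are not part of the comparison: reactants and products are those optimised at B3LYP-D3(BJ)/def2-SVP for both levels; two reaction energies within 1.0 kcal/mol of each other are too close to call; otherwise the more negative one is named as the lower; for both members the reaction energy is taken between the separate, relaxed molecules of the two sides, right-hand side less left-hand side; gas phase and electronic energy are common to the four reaction energies.

At B3LYP-D3(BJ)/def2-SVP the cyclopropyl member shows a reaction energy of -33.3 kcal/mol, the methyl member one of -36.0 kcal/mol: the methyl member is lower in reaction energy by 2.7 kcal/mol.

The reaction energies at ωB97M-V/def2-TZVP are -34.4 kcal/mol (the cyclopropyl member) and -36.6 kcal/mol (the methyl member): the methyl member is lower in reaction energy by 2.2 kcal/mol.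

On paper, the methyl member's reaction forwards and the cyclopropyl member's backwards add up to an exchange, whose energy is the methyl member's reaction energy less the cyclopropyl member's.

On going from B3LYP-D3(BJ)/def2-SVP to ωB97M-V/def2-TZVP the reaction energy of the cyclopropyl member shifts by -1.1 kcal/mol, the one of the methyl member by -0.6 kcal/mol; the difference between the two changes by 0.5 kcal/mol, from -2.7 kcal/mol to -2.2 kcal/mol.

In this class, where 461 pairs of 357 reactions are counted, by size, reaction energies shift by 0.8 kcal/mol in the median and differences change by 0.4 kcal/mol; eight in ten differences change by no more than 0.9 kcal/mol; a lower member can be named at B3LYP-D3(BJ)/def2-SVP in 393 pairs: at ωB97M-V/def2-TZVP the same member is lower in 382, the other in none, and the call is too close in 11; this pair is part of that count.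

For one more pair from the class, the difference at ωB97M-V/def2-TZVP can be put equal to the one at B3LYP-D3(BJ)/def2-SVP, a rule that is off by 0.9 kcal/mol or less eight times out of ten; in 382 of the 393 ranked pairs the lower member stays the same; single reaction energies are shifted at least twice as much, 0.8 kcal/mol against 0.4 kcal/mol in the median; agreement between the two settings is counted; the accuracy of either level is a separate matter.

Carried over unchanged, this pair's difference would be off by 0.5 kcal/mol, within the 0.9 kcal/mol allowed; the ranking is the same both times: the methyl member lies lower at B3LYP-D3(BJ)/def2-SVP and at ωB97M-V/def2-TZVP.

How often such an estimate holds was counted on some computed cases of the class; for further cases it may hold less often.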